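Which bonds change when this sulfide meets this peracid, and what becomes of the barrier between two kinds of calculation?

Let us begin with what stands on the reacting atoms as drawn. In `COC[S:1]C` the sulfur S1 carries two carbon groups and no hydrogen: a methyl group on one side and a methoxymethyl group on the other, whose methylene carbon stands between S1 and the ether oxygen. In `Fc1ccc([C:8](=[O:9])[O:6][OH:3])cc1` the reacting part is a short chain of atoms. C8 is attached to a six-membered benzene ring that has a fluorine atom para to it. C8 also holds O9 by a double bond and O6 by a single bond. O6 is joined to O3, and O3 bears H3.

The reaction as drawn is `COC[S:1]C.Fc1ccc([C:8](=[O:9])[O:6][OH:3])cc1>>COC[S@@:1](C)=[O:3].Fc1ccc([C:8]([OH:9])=[O:6])cc1`. As drawn, from left to right, this step is an oxidation of a sulfide or thiophene at sulfur by a peracid.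

One atom of the sulfide takes part, S1, and five of the peracid: C8, O6, O3, O9 and H3. Two bonds break. O3-O6 breaks, and O3 leaves the peracid chain. O3-H3 breaks as well, and H3 is lost from O3. Two bonds form: S1-O3 and H3-O9. Between C8 and its two oxygens the drawing changes too: O6-C8 rises to a double bond, and C8-O9 drops to a single bond.

What is new in the products is this. S1 now bears O3 by a double bond beside its methyl and methoxymethyl groups, and the drawing gives this sulfur a defined configuration. The other product is a carboxylic acid, with O6 as its carbonyl oxygen and O9 as its hydroxyl oxygen carrying H3.

Electronic energies in the gas phase, barriers from the separated molecules; both levels on geometries from B3LYP-D3(BJ)/def2-SVP. -3.2 kcal/mol: by so much this step's barrier moves from M06-2X/def2-TZVP, 19.2 kcal/mol, to ωB97M-V/def2-TZVP, 16.0 kcal/mol. Its class, 68 steps computed alike, has a median of -3.1 kcal/mol for that change, with eight of ten from -3.6 kcal/mol to -2.9 kcal/mol: this step lies inside that span. A next step of this class computed alike: its barrier at M06-2X/def2-TZVP plus the class's median, give or take 0.5 kcal/mol, is what to expect at ωB97M-V/def2-TZVP: it held in eight of ten or more of these steps. On this step itself 19.2 kcal/mol with the median added gives 16.1 kcal/mol, 0.1 kcal/mol from the 16.0 kcal/mol at ωB97M-V/def2-TZVP: within that allowance; without the median added the miss is 3.2 kcal/mol; this step is one of the 68 steps counted.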